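What happens in this step, and what can I carry from it to a further step of the same kind?

Start from the drawing: `C/C=[C:4](/N)[C:5](=[C:7](N)N)[NH2:1]>>C/C=[C:4](/N)[C:7](N)(N)[C-:5]=[NH2+:1]`. A carbon-carbon bond forms, a carbon-carbon bond breaks, a carbon-nitrogen single bond becomes a double bond and a carbon-carbon double bond becomes a single bond: this pattern the step shares with the other members of its class, steps that start from one molecule, all from a public data set, all recomputed at one level. Of a structure only the changing bonds, and which of them have an atom in common, decide on membership; 10 non-hydrogen atoms is the largest member's size.

C4 carries an amino group and a double bond to a carbon that bears a methyl group. Its neighbour C5 carries the amino nitrogen N1 and a double bond to C7, and C7 carries two amino groups. The reactant is an open-chain diene with four amino groups, no ring and no formal charge. In the step, C7-C4 forms and C5-C4 breaks, so the carbon C4, with its amino group and its methyl-bearing alkenyl end, is bonded to C7 in place of C5. C5-N1 rises to a double bond and C5-C7 drops to a single bond. At the saddle point, C4, C5 and C7 form a three-membered ring, with N1 outside it. In the product, C7 is a saturated carbon bearing C4, C5 and two amino groups; C5 is bonded to C7 and N1 alone and bears a formal negative charge, and N1 bears a formal positive charge.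

In this class one molecule passes through the saddle point; its barriers here are measured from the minimum at the reactant end of the path, at B3LYP-D3(BJ)/def2-SVP, gas phase, on that level's own geometries and harmonic frequencies. Zero-point energy is what a molecule's vibrations keep at absolute zero; a barrier takes in its change from starting point to saddle point. This step's barrier is 67.4 kcal/mol in electronic energy and 65.2 kcal/mol with zero-point energy: a correction of -2.2 kcal/mol. Over 110 counted steps of the class: a median correction of -2.0 kcal/mol, -2.6 kcal/mol to -1.6 kcal/mol for four in five; this step's correction lies inside that range. A margin of 0.6 kcal/mol around the electronic barrier less 2.0 kcal/mol took in at least four in five of these steps: keep it for a further step. For this step the median correction gives 65.4 kcal/mol, the computed barrier 65.2 kcal/mol: a gap of 0.2 kcal/mol, inside the margin.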